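The case is a five-membered ring with three nitrogens in a row. In `C=C(N)[CH:2]1[N:1]=[N:7][NH:6][CH2:5]1`, C2 carries an alkenyl group whose inner carbon bears an amino group, and C2 is bonded to N1 and C5 within the ring. N1 is doubly bonded to N7, N7 is singly bonded to N6, N6 bears a hydrogen, and C5 is a methylene carbon joined to N6 and C2. The alkenyl group is the only substituent on the ring other than hydrogen. The step as drawn is `C=C(N)[CH:2]1[N:1]=[N:7][NH:6][CH2:5]1>>C=C(N)[CH:2]=[N+:1]=[N-:7].[NH:6]=[CH2:5]`.

Reading the two sides against each other, N6-N7 and C2-C5 break, C2-N1 rises to a double bond, and C5-N6 rises to a double bond. The ring opens into two fragments: C2, N1 and N7 become a diazo group that keeps the alkenyl substituent, and C5 and N6 become an imine.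

From these structures the step would be read as a cycloreversion. The forecaster reasoned that the alkenyl group would stabilise the emerging diazo carbon at C2. It expected a barrier somewhat under that of a typical cycloreversion. The forecaster judged that such a trade of two ring single bonds for double-bond character would be endothermic, and it concluded that the transition state should lie late. The forecaster thought that N6-N7 would be the weaker of the two ring bonds, and it expected that bond to stretch first. C2-C5 should then break in a distinct second phase past the transition state. The forecaster pictured a profile in two stages through one saddle point.

For the numbers along the path, energies are given in electronic energy at B3LYP-D3(BJ)/def2-SVP in the gas phase, unless something else is named, and a barrier is counted from the minimum at the reactant end of the path, and the bond orders are of Wiberg's kind, in the IAO basis. With N6-N7 and C2-C5 in view, 50% into the stretch of the path in which the bonds change, the electronic energy at B3LYP-D3(BJ)/def2-SVP in the gas phase stands at 37.5 kcal/mol above the minimum at the reactant end of the path; N6-N7 is 2.09 Å long (bond order 0.43), C2-C5 is 2.00 Å long (0.55).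

Where does the transition state lie? The transition state comes at 56% of the stretch of the path in which the bonds change. The blind forecast that the transition state would be late holds: judged by how far the bond changes have come, the transition state is late. The saddle point carries a 38.1 kcal/mol barrier in electronic energy above the minimum at the reactant end of the path at B3LYP-D3(BJ)/def2-SVP in the gas phase. Beside it stands a 44.1 kcal/mol barrier in electronic energy above the minimum at the reactant end of the path at ωB97M-V/def2-TZVP//B3LYP-D3(BJ)/def2-SVP in the gas phase. For the height of that climb, the blind forecast of 32.0 kcal/mol for the barrier in electronic energy above the minimum at the reactant end of the path at B3LYP-D3(BJ)/def2-SVP in the gas phase lies 6.1 kcal/mol under the calculated value.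

In which sequence do N6-N7 and C2-C5 change? N6-N7 is half changed at 39% of the stretch of the path in which the bonds change, and C2-C5 is half changed at 54% of that stretch. The blind forecast that N6-N7 would change before C2-C5 along the path has the numbers leaning in its favour: they put N6-N7 ahead, though not by enough on every measure for a firm call. On the shape of the profile, the forecast that the path would run in two stages does not hold: the path runs in one stage.

Returning to N6-N7 and C2-C5, 99% into the stretch of the path in which the bonds change, the electronic energy at B3LYP-D3(BJ)/def2-SVP in the gas phase stands at 26.2 kcal/mol above the minimum at the reactant end of the path; N6-N7 is 2.60 Å long (bond order 0.05), C2-C5 is 2.62 Å long (0.07). At 99% of that stretch the path is not yet at its end: the energy there lies 6.1 kcal/mol above the minimum at the product end of the path. The calculation finds a reaction energy in electronic energy between the minima at the two ends of the path at B3LYP-D3(BJ)/def2-SVP in the gas phase that comes to 20.1 kcal/mol.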